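`CC[N+:2](=[CH2:6])[O-:7].FC(F)[C:5]#[CH:9]`

Notes to self on one cycloaddition with four alkyne partners. Start with the drawings. The nitrone partner is the same every time, `CC[N+:2](=[CH2:6])[O-:7]`: an ethyl group on N2, two hydrogens on C6, a formal positive charge on N2 and a formal negative charge on O7. Nothing but hydrogen sits on C6, and nothing at all sits on O7 beyond N2. The alkyne end is where the members differ. C9 is the terminal carbon and keeps its one hydrogen, while C5 is the inner carbon and carries the group that varies.

The difluoromethyl member as drawn: `CC[N+:2](=[CH2:6])[O-:7].FC(F)[C:5]#[CH:9]>>CC[N:2]1[CH2:6][CH:9]=[C:5](C(F)F)[O:7]1`. Two bonds form, C6-C9 and O7-C5, and the reacting atoms make a ring of five atoms at the transition state. C6-N2 drops to a single bond, and C9-C5, drawn triple on the left, is drawn double in the product. The ring of the product holds N2, C6, C9, C5 and O7, with the ethyl group still on N2, the varied group on C5 and one hydrogen on C9.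

Now sort the partners by what touches C5. One group stands alone: `[CH:9]#[C:5]C(F)F` has a saturated carbon on C5, and that carbon bears two fluorines and one hydrogen. The other three put a benzene ring straight on C5, each with one halogen on it. In `[CH:9]#[C:5]c1ccccc1F`, the 2-fluorophenyl member, fluorine sits one ring bond from the carbon attached to C5. In `[CH:9]#[C:5]c1cccc(Cl)c1`, the 3-chlorophenyl member, chlorine sits two ring bonds away. In `[CH:9]#[C:5]c1ccc(Cl)cc1`, the 4-chlorophenyl member, chlorine sits three ring bonds away, straight across the ring. The change is always at C5 or beyond it, and the nitrone half stays untouched.

What would one guess from these drawings alone? The forecaster reasoned that the filled orbital of the nitrone would meet the empty orbital of the alkyne. It argued that anything pulling electron density out of the alkyne should lower the barrier, above all at C5. The forecaster judged that the difluoromethyl group would pull strongly by induction with no way to give density back, and it expected the lowest barrier there. The forecaster reasoned that the aryl alkynes would give up some conjugation as C5 bends, and that this would place all three above the difluoromethyl member. Ortho fluorine was expected to pull closest to C5 and hardly block the incoming oxygen, which should make the 2-fluorophenyl member next. Meta chlorine should pull moderately by induction and give a somewhat higher barrier. Para chlorine was expected to pull but also to give some density back through the ring, and the forecaster concluded that the 4-chlorophenyl member would be highest.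

Housekeeping for the energies: what follows is electronic energy at ωB97M-V/def2-TZVP on geometries from B3LYP-D3(BJ)/def2-SVP in the gas phase, with each barrier counted from the separated molecules, wherever nothing else is named.

The blind forecast that the barriers would rise in the order the difluoromethyl member, the 2-fluorophenyl member, the 3-chlorophenyl member and the 4-chlorophenyl member holds as far as the calculation tells them apart: in rising order of the barrier in electronic energy above the separated molecules at ωB97M-V/def2-TZVP//B3LYP-D3(BJ)/def2-SVP in the gas phase: the difluoromethyl member, 8.7 kcal/mol; the 3-chlorophenyl member, 12.5 kcal/mol, and the 2-fluorophenyl member, 12.6 kcal/mol, and the 4-chlorophenyl member, 12.6 kcal/mol, about the same.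

The whole series spans a range of 3.9 kcal/mol between the lowest and the highest value of the barrier in electronic energy above the separated molecules at ωB97M-V/def2-TZVP//B3LYP-D3(BJ)/def2-SVP in the gas phase in the series. Energies from the geometry method alone give a range of 3.7 kcal/mol between the lowest and the highest value of the barrier in electronic energy above the separated molecules at B3LYP-D3(BJ)/def2-SVP in the gas phase in the series.

From here on, one quantity at a time, each read across all four members. Reaction energy comes up for a look now. In rising order of the reaction energy in electronic energy between the separate, relaxed molecules of the two sides at ωB97M-V/def2-TZVP//B3LYP-D3(BJ)/def2-SVP in the gas phase: the difluoromethyl member, -53.5 kcal/mol; the 2-fluorophenyl member, -51.5 kcal/mol, and the 3-chlorophenyl member, -51.0 kcal/mol, and the 4-chlorophenyl member, -50.8 kcal/mol, about the same.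

Next, the transition states themselves, and a note on terms: charges are IAO charges and bond orders are Wiberg bond orders in the IAO basis, at B3LYP-D3(BJ)/def2-SVP. The transition state is early in all four members. Start with the difluoromethyl partner: the two forming bonds have made 31% of their change in bond order on average at the transition state of the difluoromethyl member. The aryl partners, one by one: the two forming bonds have made 31% of their change in bond order on average at the transition state of the 2-fluorophenyl member; the two forming bonds have made 31% of their change in bond order on average at the transition state of the 3-chlorophenyl member; the two forming bonds have made 31% of their change in bond order on average at the transition state of the 4-chlorophenyl member.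

How long is the carbon-carbon contact at the saddle point? In rising order of the length of C6-C9 at the transition state: the 2-fluorophenyl member, 2.08 Å, and the 3-chlorophenyl member, 2.09 Å, and the 4-chlorophenyl member, 2.10 Å, about the same; the difluoromethyl member, 2.17 Å.

How evenly do the two new bonds develop? In rising order of the synchronicity at the transition state: the 2-fluorophenyl member, 0.72, and the 3-chlorophenyl member, 0.73, and the 4-chlorophenyl member, 0.75, about the same; the difluoromethyl member, 0.88. Take the 2-fluorophenyl partner: at the transition state of the 2-fluorophenyl member, C6-C9 is further along than O7-C5. Turning to the chlorophenyl partners, at the transition state of the 4-chlorophenyl member, O7-C5 is less advanced than C6-C9, and at the transition state of the 3-chlorophenyl member, O7-C5 is less advanced than C6-C9.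

Last check, the charges on the atoms of the alkyne and on the oxygen that meets it. In rising order of the charge on C5 at the transition state: the difluoromethyl member, -0.02 e; the 2-fluorophenyl member, 0.01 e, and the 3-chlorophenyl member, 0.01 e, and the 4-chlorophenyl member, 0.01 e, about the same. On O7, the calculation has a charge of -0.43 e on O7 at the transition state of the difluoromethyl member and a charge of -0.44 e on O7 at the transition state of the 2-fluorophenyl member. The chlorophenyl partners carry a charge of -0.44 e on O7 at the transition state of the 3-chlorophenyl member and a charge of -0.45 e on O7 at the transition state of the 4-chlorophenyl member.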